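How do I read the barrier of a nitrile sulfide adding to propene, and what margin do I keep on a further reaction of this class?

Let us begin with the reaction as drawn: `CCc1cccc([C:5]#[N+:2][S-:7])c1.C[CH:3]=[CH2:9]>>CCc1cccc([C:5]2=[N:2][S:7][C@H:3](C)[CH2:9]2)c1`.

As drawn, from left to right, this step is a 1,3-dipolar cycloaddition of a nitrile sulfide to an alkene.

Take the groups at the reacting atoms in turn. On the left stands the nitrile sulfide `CCc1cccc([C:5]#[N+:2][S-:7])c1`, with its chain of three atoms C5, N2 and S7. C5 carries a benzene ring, and that ring has an ethyl group meta to C5. C5 is joined to N2 by a triple bond, and N2 carries a formal positive charge. S7 stands at the end of the chain, attached to N2 alone, and it carries a formal negative charge. Beside it stands propene, `[CH2:9]=[CH:3]C`, whose double bond links C3 and C9. C3 carries a methyl group and one hydrogen, and C9 is a methylene end. The two ends of this double bond differ, so the drawn product has to tell us which is joined to which end of the chain.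

It does. Two bonds form. C5-C9 forms between the carbon with the benzene ring and the methylene end of propene. S7-C3 forms between the sulfur and the carbon with the methyl group. C9-C3 drops to a single bond, and C5-N2 is drawn as a double bond on the right. The product `CCc1cccc([C:5]2=[N:2][S:7][C@H:3](C)[CH2:9]2)c1` has a new five-membered ring of C5, N2, S7, C3 and C9, and it carries no formal charge. In that ring C5 keeps the benzene ring, C9 is a ring methylene, and C3 is a stereocentre bearing the methyl group, one hydrogen and the new bond to S7.

Counted from the separated molecules; in this class two molecules meet at the saddle point; all at B3LYP-D3(BJ)/def2-SVP, geometries and harmonic frequencies too, as ideal gases at 298.15 K and 1 atm each.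

The Gibbs free energy of activation is the electronic barrier plus the changes in zero-point energy and thermal enthalpy, plus the entropy term, which is minus the temperature times the change in entropy.

In electronic energy 5.1 kcal/mol, in free energy 18.1 kcal/mol: this reaction's correction comes to +13.0 kcal/mol.

The entropy term alone comes to +12.5 kcal/mol: at the saddle point two molecules move as one unit, and free motion has turned into vibration.

491 reactions of the class are counted: their median correction is +13.3 kcal/mol, and four of five run from +12.2 kcal/mol to +14.8 kcal/mol; here it lies inside that range.

A margin of 1.5 kcal/mol around the electronic barrier plus 13.3 kcal/mol took in at least four in five of these reactions: keep it for a further reaction.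

For this reaction the sum is 18.4 kcal/mol, the computed barrier 18.1 kcal/mol: a gap of 0.3 kcal/mol, inside the margin.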